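This case begins at the reactant end of the path, with the open-chain species `C[C:2](=[CH2:3])[N-:9][N+:7]#[C:5]c1ccoc1`. The atom C2 carries a methyl group, is joined to the methylene end C3 by a double bond, and is bonded to N9. N9 bears the formal negative charge and N7 the formal positive charge, and N7 is joined to C5 by a triple bond. C5 in turn carries a furan ring. C5 and C3 stand at the two termini of this chain and share no bond. The species at the product end of the path is `C[C:2]1=[N:9][N:7]=[C:5](c2ccoc2)[CH2:3]1`. It holds a five-membered ring and carries no formal charges.

The step drawn here, read from left to right, is a 1,5-electrocyclisation of an N-vinyl nitrile imine.

The two drawings can be compared bond by bond. C5-C3 forms and closes the ring. C2-C3 drops to a single bond, and N9-C2 rises to a double bond. C5-N7, drawn triple in the reactant, is drawn double in the product, and N9-N7 is drawn single on both sides. The methyl group stays on C2, the furan ring stays on C5, and C3 carries two hydrogens in both drawings. The drawings give the connectivity at the two ends and leave the path between them open.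

For the heights that come next, energies are given in electronic energy at B3LYP-D3(BJ)/def2-SVP in the gas phase, unless something else is named, and a barrier is counted from the minimum at the reactant end of the path. For the extent of bond change, by bond order is meant the Wiberg bond order in the IAO basis.

Where does the transition state lie? The transition state comes at 30% of the stretch of the path in which the bonds change. The atoms to look at there are C5 and C3: the point at 30% of the stretch of the path in which the bonds change has an electronic energy at B3LYP-D3(BJ)/def2-SVP in the gas phase of 16.3 kcal/mol above the minimum at the reactant end of the path, with 2.40 Å for C5-C3 (bond order 0.32). How far has C5-C3 come at the transition state? Early or late is judged here by the bond order: the forming bond has come 26% of its way at the transition state (early under 40%, late over 60%), which makes it early; the place on the way, in per cent of the stretch, is a second measure.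

How high is the barrier? The calculation gives a barrier of 16.3 kcal/mol at B3LYP-D3(BJ)/def2-SVP in the gas phase, in electronic energy, above the minimum at the reactant end of the path. Beside it stands a barrier of 12.9 kcal/mol at ωB97M-V/def2-TZVP//B3LYP-D3(BJ)/def2-SVP in the gas phase, in electronic energy, above the minimum at the reactant end of the path. The path runs in one stage.

Where along the stretch does C5-C3 reach the middle of its change? C5-C3 has made half of its change by 49% of the stretch of the path in which the bonds change.

The bond to look at is C5-C3: the point at 100% of the stretch of the path in which the bonds change has an electronic energy at B3LYP-D3(BJ)/def2-SVP in the gas phase of 23.6 kcal/mol below the minimum at the reactant end of the path, with 1.64 Å for C5-C3 (bond order 0.96). At 100% of that stretch the path is not yet at its end: the energy there lies 17.1 kcal/mol above the minimum at the product end of the path. The step carries a -40.7 kcal/mol reaction energy at B3LYP-D3(BJ)/def2-SVP in the gas phase, in electronic energy, between the minima at the two ends of the path. This step's reaction energy is better taken from ωB97M-V/def2-TZVP, which on the same geometries gives -51.7 kcal/mol.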